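Start at the reactant end of the path, every bond still as drawn. The whole step on one line: `CC[C:7](=[O:1])/[CH:5]=[C:9](/C)[O:8][C:6](C)=O>>CC/[C:7]([O:1][C:6](C)=O)=[CH:5]/[C:9](C)=[O:8]`. As drawn, from left to right, this step is a 1,5-shift of an acyl group between the two oxygens of an enol ester of a 1,3-dicarbonyl compound.

Left side, atom by atom. C7 is a ketone carbon: it carries an ethyl group, a double bond to O1 and a single bond to C5. C5 is an alkene carbon with one hydrogen, and it links C7 to C9. C9 carries a methyl group, a double bond to C5 and a single bond to O8. O8 is the ester oxygen and joins C9 to C6. C6 is the acetyl carbon, with a methyl group and a doubly bonded oxygen of its own. So the reactant `CC[C:7](=[O:1])/[CH:5]=[C:9](/C)[O:8][C:6](C)=O` is a chain of five atoms, O1, C7, C5, C9, O8, with a ketone at one end and an enol ester at the other.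

Right side. The product `CC/[C:7](=[CH:5]/[C:9](C)=[O:8])[O:1][C:6](C)=O` has that chain with the two ends swapped. C6 is now bonded to O1, so O1 is the ester oxygen, on C7. O8 is now the ketone oxygen, on C9. C7 keeps its ethyl group, C9 keeps its methyl group, and C5 keeps its hydrogen.

Now bond by bond. C6 is the atom that changes partners: O1-C6 forms and O8-C6 breaks. Those two are the bonds made and lost outright. The other four changes lie along the chain, and the drawn structures show each of them. C7-C5 rises to a double bond, and C9-O8 rises to a double bond. O1-C7 drops to a single bond, and C5-C9 drops to a single bond.

What the reacting atoms bear, as drawn: an ethyl group on C7, a methyl group on C9, a methyl group on C6, a hydrogen on C5.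

How far a bond has come means the share that it has made of its change in Wiberg bond order between the path's two ends; energies are electronic, at B3LYP-D3(BJ)/def2-SVP, in the gas phase, counted from the minimum at the reactant end of the path. 13.0 kcal/mol up to the saddle point, +0.6 kcal/mol from end to end of the path. The saddle point has O1-C6 at 1.74 Å (bond order 0.47) and O8-C6 at 1.74 Å (bond order 0.47). 50%: so far, on the mean, the two forming and breaking bonds have come at the saddle point; over 73 steps of the class, computed alike, the median is 50%, and the middle eight tenths run from 49% to 51%: this step lies at that median. Cut in two at their median reaction energy, +0.3 kcal/mol, these steps stand so: the half with the lower reaction energies has its saddle points at a median of 50%, the other half at 51%: within a point of each other: in this class the two halves do not part; this step is of the half with the higher reaction energies. Three classes, computed alike and ordered by their median reaction energies, each with that median and, behind it, the median of how far the bonds have come at its saddle points: 120 steps of the kind a 1,3-dipolar cycloaddition of an azomethine imine to an alkene: -37.5 kcal/mol, 31%; 68 steps of the kind a [2+2] cycloaddition of two ketenes to a cyclobutane-1,3-dione: -27.8 kcal/mol, 39%; this step's own class, 73 steps: +0.3 kcal/mol, 50%. Within one point of the median of this step's class: there lie eight of ten or more of its steps, and so much a next step of the class has to allow for.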